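How high is the pass that one hydrogen has to cross when it moves from a carbon to its neighbour? We put the step on the board: `Cl[C:1][CH3:9]>>Cl[CH:1]=[CH2:9]`. As drawn, from left to right, this step is a 1,2-shift of hydrogen in a singlet carbene.

We read the drawing first. On the left, C1 carries the chlorine and is joined to C9, and C9 carries three hydrogens, H9 among them. On the right, C1 carries the chlorine and the former H9, and C9 keeps its two other hydrogens. So H9-C9 breaks, H9-C1 forms, and C9-C1 rises to a double bond. The chlorine sits on the carbon that receives the hydrogen, and we keep that in view.

What does the structure look like as the hydrogen crosses? The optimised saddle point has H9-C1 at 1.32 Å and H9-C9 at 1.31 Å at the transition state. For comparison, we have an H9-C9 distance of 1.11 Å at the reactant end of the path and an H9-C1 distance of 1.09 Å at the product end of the path.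

How far has each bond come? We need a measure for that: bond orders are Wiberg bond orders in the IAO basis and charges are IAO charges, at B3LYP-D3(BJ)/def2-SVP. H9-C1 has made 46% of its change in bond order at the transition state, and H9-C9 has made 49% of its change in bond order. The link between the two carbons stands at a C9-C1 bond order of 1.53. Where does that place the saddle point between the two ends? The transition state is central, and along the path the bonds change in one stage.

Which way does charge run between the two carbons? For C1 we find C1 with a charge of -0.14 e at the reactant end of the path, then C1 with a charge of -0.26 e at the transition state. For C9 we find C9 with a charge of -0.41 e at the reactant end of the path, then C9 with a charge of -0.26 e at the transition state.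

Now we come back to our opening question, the height of the pass. For the energies, unless something else is named, barriers are counted from the reactant at its lowest located minimum and given in free energy (harmonic, 1 M), in the gas phase, at ωB97M-V/def2-TZVP//B3LYP-D3(BJ)/def2-SVP. The calculation gives an 11.8 kcal/mol barrier in free energy (harmonic, 1 M) above the reactant at its lowest located minimum at ωB97M-V/def2-TZVP//B3LYP-D3(BJ)/def2-SVP in the gas phase.

And where does the step end? We arrive at a reaction energy of -53.4 kcal/mol in free energy (harmonic, 1 M) between the reactant and the product, each at its lowest located minimum at ωB97M-V/def2-TZVP//B3LYP-D3(BJ)/def2-SVP in the gas phase.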